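`CC[C:8]1=[CH:4][CH:6]=[CH:1][C@@H:9]1[B:5](OC)OC>>CC[C:8]1([B:5](OC)OC)[CH:4]=[CH:6][CH:1]=[CH:9]1`

`CO[B:5](OC)[C@H:9]1[CH:1]=[CH:6][CH:4]=[C:8]1c1ccncc1>>CO[B:5](OC)[C:8]1(c2ccncc2)[CH:9]=[CH:1][CH:6]=[CH:4]1`

Each of the two reactions drawn here, read from left to right, is a [1,5]-sigmatropic shift of a boryl group around a cyclopentadiene ring.

Common to both reactions are a cyclopentadiene ring of five carbon atoms and a dimethoxyboryl group, whose boron atom carries two methoxy groups. In each reactant the ring runs from C9 through C1, C6, C4 and C8 and closes back on C9. C9 is the saturated ring carbon and carries one hydrogen and the boron atom B5. The ring double bonds of the reactants are C6-C1 and C8-C4, and C8 is bonded directly to C9. In the ethyl member and the 4-pyridyl member alike, B5-C9 breaks and B5-C8 forms. Within the ring, C8-C4 and C6-C1 each drop to a single bond, while C9-C1 and C4-C6 each rise to a double bond. The one group that is changed is the substituent on C8: an ethyl group in the ethyl member, and a 4-pyridyl ring, joined through the ring carbon opposite its nitrogen, in the 4-pyridyl member. This group therefore stands directly on a reacting atom, the one that gains the bond to boron. Each product is an isomer of its reactant: a cyclopentadiene whose saturated ring carbon is C8, bearing both B5 and the changed group, while C9 keeps its hydrogen as a doubly bonded ring carbon.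

Both kinds of energy are computed on one set of geometries, optimised at B3LYP-D3(BJ)/def2-SVP, with the harmonic frequencies from there; which barrier is the lower is said only for gaps over 1.0 kcal/mol; the level B3LYP-D3(BJ)/def2-SVP and the gas phase apply to every barrier here; the two barriers have the same kind of zero: the reactant at its lowest located minimum; 298.15 K and 1 atm, ideal gas, are the conditions of the free energies. For the ethyl member the barrier in electronic energy is 20.6 kcal/mol, for the 4-pyridyl member it is 21.9 kcal/mol; the gap is 1.3 kcal/mol, and the lower barrier is the ethyl member's. The ethyl member's barrier stands at 21.0 kcal/mol and the 4-pyridyl member's at 21.5 kcal/mol in free energy; at 0.5 kcal/mol apart the two are too close to call. With the change of the kind of energy the ethyl member's barrier moves by +0.4 kcal/mol and the 4-pyridyl member's by -0.4 kcal/mol; with its sign, as the 4-pyridyl member's barrier less the ethyl member's, the gap reads +1.3 kcal/mol and then +0.5 kcal/mol: a move of 0.8 kcal/mol. For the 71 pairs counted in this class, which 53 reactions make up, by size, the median move is 0.6 kcal/mol for a barrier and 0.3 kcal/mol for a gap, and eight gaps of ten move by 0.7 kcal/mol or less; of the 45 pairs whose gap is called in electronic energy, the order in free energy is the same in 36, the reverse in none and too close to call in 9; this pair is among those counted. Where a further pair of the class comes in, the estimate of the gap in free energy is the gap in electronic energy, to within 0.7 kcal/mol in eight cases of ten; a barrier by itself moves by 0.6 kcal/mol in the median, at least twice as far as a gap (0.3 kcal/mol); how true the harmonic treatment is lies outside these numbers. Worked on this pair: a move of 0.8 kcal/mol, beyond the allowance of 0.7 kcal/mol; the order of the two is called in electronic energy and too close to call in free energy.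

How often such an estimate holds was counted on some computed cases of the class; for further cases it may hold less often.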